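Student: A blind forecast was made from the structures alone for `C[N:6]=[N+:7]=[N-:2].c1cc([C:9]#[CH:4])co1>>C[n:6]1[n:7][n:2][cH:4][c:9]1-c1ccoc1`; what does the calculation give for the barrier and the transition state?

Tutor: The forecaster thought that neither molecule would be strongly polarized, and it reasoned that the step should be slow. It thought the furan ring would conjugate only weakly with the triple bond.

To follow the rest of that reasoning, read the drawing with the same eyes. The step drawn here, read from left to right, is a 1,3-dipolar cycloaddition of an azide to an alkyne. Partner A is `C[N:6]=[N+:7]=[N-:2]`, which bears N2, N6 and N7, and partner B is `[CH:4]#[C:9]c1ccoc1`, which bears C4 and C9. The methyl group sits on N6, N7 stands between N6 and N2, and N2 is the terminal nitrogen. On the other molecule, C9 carries the furan ring and C4 is the terminal carbon with its hydrogen. Two bonds form, N6-C9 and N2-C4, and a ring of five atoms closes.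

Now back to the forecast. The forecaster reasoned that the methyl group and the furan ring would end up adjacent. It expected that neighbourhood to lengthen the N6-C9 contact and to raise the barrier somewhat. The forecaster mistook N2 for the more nucleophilic end of partner A, which in an azide is the substituted nitrogen, here N6, and it reasoned that C4 would be the more electrophilic end of partner B. It expected N2-C4 to be the shorter contact and N6-C9 to be the longer one. It pictured the alkyne as only starting to bend, and it concluded that the transition state should be central on the path.

Now to the calculation, one question at a time: the height of the climb, then the two contacts, then the position along the path. What follows is electronic energy at ωB97M-V/def2-TZVP on geometries from B3LYP-D3(BJ)/def2-SVP in the gas phase, with each barrier counted from the separated molecules, wherever nothing else is named.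

How high is the climb? Level after level on the same structures (the saddle point and the minima on both sides, from B3LYP-D3(BJ)/def2-SVP), the barrier in electronic energy above the separated molecules in the gas phase reads 13.8 kcal/mol at B3LYP-D3(BJ)/def2-SVP, 17.4 kcal/mol at M06-2X/6-31G(d), 13.5 kcal/mol at PBE0-D3(BJ)/def2-SVP, 17.6 kcal/mol at ωB97X-D/def2-SVP and 19.5 kcal/mol at ωB97M-V/def2-TZVP. The blind forecast of 26.0 kcal/mol for the barrier in electronic energy above the separated molecules at ωB97M-V/def2-TZVP//B3LYP-D3(BJ)/def2-SVP in the gas phase proved 6.5 kcal/mol too high.

What does each partner contribute to that climb? The 18.7 kcal/mol of electronic energy to distort partner A, the 8.4 kcal/mol of electronic energy to distort partner B and the electronic interaction energy of -13.3 kcal/mol between them add up to the barrier of 13.8 kcal/mol in electronic energy above the separated molecules at B3LYP-D3(BJ)/def2-SVP in the gas phase. Past the saddle point the path ends at the closed ring `Cn1nncc1-c1ccoc1`, with a reaction energy of -74.6 kcal/mol at ωB97M-V/def2-TZVP//B3LYP-D3(BJ)/def2-SVP in the gas phase, in electronic energy, between the separate, relaxed molecules of the two sides.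

Return now to the saddle point and its two contacts, taking the one between the substituted atoms to begin with. The optimised structure has an N6-C9 distance of 2.25 Å at the transition state. The forecast of 2.30 Å for N6-C9 proved 0.05 Å too long, which counts as a hit.

The contact between the two terminal atoms comes next, and here the structure has an N2-C4 distance of 2.12 Å. The forecast of 2.17 Å for N2-C4 proved 0.05 Å too long, which counts as a hit.

Lengths alone leave open where the saddle point stands on the path, so bond orders come in. The bond orders are of Wiberg's kind, in the IAO basis and the charges are IAO charges, at B3LYP-D3(BJ)/def2-SVP. Along the path the bonds change in one stage. For the new contacts the saddle point has an N6-C9 bond order of 0.25 at the transition state and an N2-C4 bond order of 0.33. Within the nitrogen chain and the triple bond it has an N6-N7 bond order of 1.47, an N7-N2 bond order of 2.10 and a C9-C4 bond order of 2.48.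

How far has the whole change come at that point? The two forming bonds have made 22% of their change in bond order on average. The blind forecast that the transition state would be central does not hold: the saddle point is early.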